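Looking at `[CH3:5][OH:4].C/[CH:3]=[N:6]/c1ccc(F)cc1>>[CH2:5]=[O:4].C[CH2:3][NH:6]c1ccc(F)cc1`, the forecaster thought that the hydride-like hydrogen on C5 would be the demanding part of the step. The step drawn here, read from left to right, is an uncatalysed transfer of two hydrogens from an alcohol to an imine. Partner A is `[CH3:5][OH:4]`, which bears O4, C5, H4 and H5, and partner B is `C/[CH:3]=[N:6]/c1ccc(F)cc1`, which bears C3 and N6.

Before trusting any figure, what can be read off the drawing? H5 must travel from C5 to C3, and H4 must travel from O4 to N6. H5-C3 and H4-N6 form, while H5-C5 and O4-H4 break. C5-O4 rises to a double bond, and C3-N6 drops to a single bond. C3 also carries a methyl group, and N6 carries a benzene ring with a fluorine opposite the nitrogen.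

Three things remain to be known: how hard the climb is, how stretched the two breaking bonds are at the top, and where the top lies between the two ends.

How hard would the climb be? The forecaster reasoned that partner A would be a poor hydride donor because its carbon-hydrogen bond should be strong. It thought that the product carbonyl would offer little stabilization. The forecaster assumed that no metal or acid would polarize the imine, and it expected a hard climb from the complex of the two partners. The forecaster argued that the cyclic arrangement would force the hydride transfer to bend.

How stretched would the breaking bonds be? The forecaster pictured the hydride transfer roughly midway at the top. The forecaster reasoned that O4-H4 would already be in contact with N6, and it expected the proton to slide only later.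

Where would the top lie? The forecaster judged the step close to thermoneutral, and it concluded that the transition state should sit centrally between the two ends.

Now the calculation has to supply each answer, and a climb means nothing until its zero and its kind of energy are named. Unless something else is named, an energy here is a free energy (harmonic, 1 M) at B3LYP-D3(BJ)/def2-TZVP on geometries from B3LYP-D3(BJ)/def2-SVP in the gas phase, and a barrier is counted from the complex of the two partners.

What does reaching the top cost each molecule? The 65.8 kcal/mol of electronic energy to distort partner A, the 9.5 kcal/mol of electronic energy to distort partner B and the electronic interaction energy of -56.8 kcal/mol between them add up to the barrier of 18.5 kcal/mol in electronic energy above the separated molecules at B3LYP-D3(BJ)/def2-SVP in the gas phase. The climb in free energy comes out as a barrier of 33.4 kcal/mol in free energy (harmonic, 1 M) above the complex of the two partners at B3LYP-D3(BJ)/def2-TZVP//B3LYP-D3(BJ)/def2-SVP in the gas phase. The blind forecast of 40.0 kcal/mol for the barrier in free energy (harmonic, 1 M) above the complex of the two partners at B3LYP-D3(BJ)/def2-TZVP//B3LYP-D3(BJ)/def2-SVP in the gas phase was 6.6 kcal/mol too high.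

How do the two ends of the path compare? The step carries a 2.1 kcal/mol reaction energy in free energy (harmonic, 1 M) between the minima at the two ends of the path at B3LYP-D3(BJ)/def2-TZVP//B3LYP-D3(BJ)/def2-SVP in the gas phase.

Is there really one motion at the top? The saddle point has a single imaginary frequency of 1034i cm-1. And which bonds share in that motion? O4-H4 makes up 33% of the stretching of the four forming and breaking bonds in the imaginary mode, and H5-C3 makes up 31% of the stretching of the four forming and breaking bonds in the imaginary mode. H5-C5 makes up 22% of the stretching of the four forming and breaking bonds in the imaginary mode, and H4-N6 makes up 14% of the stretching of the four forming and breaking bonds in the imaginary mode.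

What of the carbon-hydrogen bond that must break? The calculation has H5-C5 at 1.11 Å at the reactant end of the path and H5-C5 at 1.28 Å at the transition state. The forecast of 1.35 Å for H5-C5 was 0.07 Å too long, which counts as a hit.

The oxygen end of the transfer needs the same two figures. The optimised structures have O4-H4 at 0.98 Å at the reactant end of the path and O4-H4 at 1.39 Å at the transition state. The forecast of 1.15 Å for O4-H4 was 0.24 Å too short.

And the two forming bonds? In the calculation they stand as H5-C3 at 1.52 Å and H4-N6 at 1.13 Å. The path closes with H5-C3 at 1.11 Å at the product end of the path and H4-N6 at 1.02 Å.

Distances alone leave open how far each bond has come, and for that a measure of bonding is needed. Bond orders are Wiberg bond orders in the IAO basis and charges are IAO charges, at B3LYP-D3(BJ)/def2-SVP. The bond order of H5-C5 at the transition state, 0.59, is larger than that of O4-H4, 0.27, and the bond order of H5-C3 at the transition state, 0.33, is smaller than that of H4-N6, 0.62.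

How far has each bond travelled, then? H5-C5 has covered 38% of the way to its product bond order at the transition state, while O4-H4 has covered 68% of the way to its product bond order. H5-C3 has covered 36% of the way to its product bond order, while H4-N6 has covered 67% of the way to its product bond order. The forecaster's guess that the proton would slide only later does not hold: the proton is ahead of the hydride.

Is there a sequence along the path? Along the path O4-H4 changes before H5-C5, and along the path H4-N6 changes before H5-C5. Along the path the bonds change in one stage.

What remains is the position of the top as a whole. On average the four forming and breaking bonds stand at 52% of their change in bond order at the transition state. The blind forecast that the transition state would be central holds: the saddle point is central.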